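Exam question: how high is the barrier of `COC(=O)C[N:3](C)C.[CH3:8][F:5]>>COC(=O)C[N+:3](C)(C)[CH3:8].[F-:5]`, and what does that phrase cover?

N3-C8 has to form and C8-F5 has to break. As drawn, from left to right, this step is a Menshutkin reaction (an amine with an alkyl halide). N3 carries two methyl groups and a methylene group that leads to the ester group, and C8 is a methyl carbon bearing F5. On the product side N3 holds four carbons and a formal positive charge, and F5 stands alone as an anion. How high does the saddle point lie between these two ends? In which kind of energy is that height quoted, and from which zero?

Energies are given in electronic energy at ωB97M-V/def2-TZVP//B3LYP-D3(BJ)/ma-def2-SVP (with p functions on hydrogen) in a conductor-like polarizable continuum model of acetonitrile, unless something else is named, and a barrier is counted from the separated molecules; the geometries were optimised in that medium too. In that convention the calculation gives a 22.2 kcal/mol barrier in electronic energy above the separated molecules at ωB97M-V/def2-TZVP//B3LYP-D3(BJ)/ma-def2-SVP (with p functions on hydrogen) in a conductor-like polarizable continuum model of acetonitrile.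

Now the other kinds of energy, one at a time. The zero-point correction gives a 23.6 kcal/mol barrier in electronic energy with zero-point energy above the separated molecules at ωB97M-V/def2-TZVP//B3LYP-D3(BJ)/ma-def2-SVP (with p functions on hydrogen) in a conductor-like polarizable continuum model of acetonitrile. The thermal terms then bring a 23.2 kcal/mol barrier in enthalpy above the separated molecules at ωB97M-V/def2-TZVP//B3LYP-D3(BJ)/ma-def2-SVP (with p functions on hydrogen) in a conductor-like polarizable continuum model of acetonitrile. Free energy is the next kind, and with harmonic modes the saddle point stands at a 34.3 kcal/mol barrier in free energy (harmonic, 1 atm) above the separated molecules at ωB97M-V/def2-TZVP//B3LYP-D3(BJ)/ma-def2-SVP (with p functions on hydrogen) in a conductor-like polarizable continuum model of acetonitrile. The Grimme treatment of the low modes gives a 34.6 kcal/mol barrier in free energy (low modes after Grimme, 1 atm) above the separated molecules at ωB97M-V/def2-TZVP//B3LYP-D3(BJ)/ma-def2-SVP (with p functions on hydrogen) in a conductor-like polarizable continuum model of acetonitrile.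

The standard state remains. The standard state of a free energy for dissolved molecules is the reference concentration or pressure at which each species is counted. The other standard state gives a 32.4 kcal/mol barrier in free energy (harmonic, 1 M) above the separated molecules at ωB97M-V/def2-TZVP//B3LYP-D3(BJ)/ma-def2-SVP (with p functions on hydrogen) in a conductor-like polarizable continuum model of acetonitrile. Combined with the Grimme treatment, it gives a 32.7 kcal/mol barrier in free energy (low modes after Grimme, 1 M) above the separated molecules at ωB97M-V/def2-TZVP//B3LYP-D3(BJ)/ma-def2-SVP (with p functions on hydrogen) in a conductor-like polarizable continuum model of acetonitrile.

All of these count from the separated molecules. The two partners also form a complex, and that complex is the other zero. Counted from there, the calculation shows a 23.4 kcal/mol barrier in electronic energy above the complex of the two partners at ωB97M-V/def2-TZVP//B3LYP-D3(BJ)/ma-def2-SVP (with p functions on hydrogen) in a conductor-like polarizable continuum model of acetonitrile. The same zero carries a 26.5 kcal/mol barrier in free energy (low modes after Grimme, 1 atm) above the complex of the two partners at ωB97M-V/def2-TZVP//B3LYP-D3(BJ)/ma-def2-SVP (with p functions on hydrogen) in a conductor-like polarizable continuum model of acetonitrile.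

How far apart do the two zeros lie? Counted from the complex of the two partners the barrier in electronic energy at B3LYP-D3(BJ)/ma-def2-SVP (with p functions on hydrogen) in a conductor-like polarizable continuum model of acetonitrile is 2.1 kcal/mol higher than counted from the separated molecules. The depth of the complex is no sharp number here: in a double-zeta basis close partners borrow each other's basis functions, and that lowers both the complex and the transition state by a few kcal/mol against the separated molecules.

Where does the step lead, counted between the two ends of the path? The path ends with a reaction energy in electronic energy between the minima at the two ends of the path at B3LYP-D3(BJ)/ma-def2-SVP (with p functions on hydrogen) in a conductor-like polarizable continuum model of acetonitrile that comes to -9.5 kcal/mol. The step has a reaction energy in electronic energy between the minima at the two ends of the path at ωB97M-V/def2-TZVP//B3LYP-D3(BJ)/ma-def2-SVP (with p functions on hydrogen) in a conductor-like polarizable continuum model of acetonitrile that comes to -5.0 kcal/mol.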